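`CS(=O)(=O)[N:7]=[N+:6]=[N-:4].C[C:1](C)=[CH:9][N+](=O)[O-]`

What changes in this ring closure when the group on C9 is nitro in place of cyanomethyl?

Start with the ring of five reacting atoms, N7, N6, N4, C9 and C1, drawn here for the nitro member: `CS(=O)(=O)[N:7]=[N+:6]=[N-:4].C[C:1](C)=[CH:9][N+](=O)[O-]>>CS(=O)(=O)[N:7]1[N:6]=[N:4][C@H:9]([N+](=O)[O-])[C:1]1(C)C`. The cyanomethyl member has the same ring and the same atom labels: `CS(=O)(=O)[N:7]=[N+:6]=[N-:4].C[C:1](C)=[CH:9]CC#N>>CS(=O)(=O)[N:7]1[N:6]=[N:4][C@@H:9](CC#N)[C:1]1(C)C`. Read the drawings from the azide end to the alkene end. Two bonds form, N7-C1 and N4-C9, and C1-C9 and N6-N7 each drop to a single bond. N7 carries the methylsulfonyl group in both members, and C1 carries two methyl groups in both. C9 carries one hydrogen and the group that varies. In the nitro member a nitrogen is attached directly to C9, and in the cyanomethyl member a methylene carbon is. The change therefore sits on an atom that gains a bond.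

That leaves three open questions. How high is the barrier in each member? Does the group on C9 alter the new bond at its own atom, the new bond across the ring, or both? And where does the step end?

For the energies, unless the sentence names something else, read every energy as electronic energy at ωB97M-V/def2-TZVP on geometries from B3LYP-D3(BJ)/def2-SVP in the gas phase and every barrier as measured from the separated molecules. The calculation finds that going from the cyanomethyl member to the nitro member raises the barrier in electronic energy above the separated molecules at ωB97M-V/def2-TZVP//B3LYP-D3(BJ)/def2-SVP in the gas phase by 2.5 kcal/mol, from 16.3 kcal/mol to 18.8 kcal/mol.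

Now the two transition states. Charges are IAO charges and bond orders are Wiberg bond orders in the IAO basis, at B3LYP-D3(BJ)/def2-SVP. The group sits on C9. The bond to take up next is N4-C9. For this bond and for the atom across from C9, the two members are about the same in the share of its change in bond order that N4-C9 has made and the charge on C1, all at the transition state. The other new bond is N7-C1: the share of its change in bond order that N7-C1 has made at the transition state of the cyanomethyl member, 27%, is smaller than that at the transition state of the nitro member, 35%. Within the nitro member, N4-C9 and N7-C1 are about equally far along at the transition state of the nitro member. As for the place on the path, the transition state is early in both members.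

Next comes N4, the azide end that meets C9: the charge on N4 at the transition state of the nitro member, -0.11 e, is more positive than that at the transition state of the cyanomethyl member, -0.14 e.

For the finished ring, the reaction energy in electronic energy between the separate, relaxed molecules of the two sides at ωB97M-V/def2-TZVP//B3LYP-D3(BJ)/def2-SVP in the gas phase for the cyanomethyl member, -31.5 kcal/mol, is lower than that for the nitro member, -27.1 kcal/mol.

One more view of the barriers: the barrier in electronic energy above the separated molecules at B3LYP-D3(BJ)/def2-SVP in the gas phase for the cyanomethyl member, 8.1 kcal/mol, is lower than that for the nitro member, 11.9 kcal/mol.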